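We start at the board with what the drawing alone gives us. On the left we write `C1CC1[N+:2](=[CH2:8])[O-:9]`: N2 carries a cyclopropyl group and a formal positive charge, O9 carries the formal negative charge, and C8 is a methylene end with no substituent. Beside it we write `C[C:3](C)=[CH:1][N+](=O)[O-]`: C3 bears two methyl groups, while C1 bears the nitro group and one hydrogen.

Now the fork. One way of joining these two molecules is `C1CC1[N+:2](=[CH2:8])[O-:9].C[C:3](C)=[CH:1][N+](=O)[O-]>>C[C:3]1(C)[CH2:8][N:2](C2CC2)[O:9][C@H:1]1[N+](=O)[O-]`. Here C8-C3 forms and O9-C1 forms, and we arrive at `CC1(C)CN(C2CC2)O[C@H]1[N+](=O)[O-]`, with the nitro-bearing carbon bonded to oxygen. The other way is `C1CC1[N+:2](=[CH2:8])[O-:9].C[C:3](C)=[CH:1][N+](=O)[O-]>>C[C:3]1(C)[O:9][N:2](C2CC2)[CH2:8][C@@H:1]1[N+](=O)[O-]`. Here C8-C1 forms and O9-C3 forms, and we arrive at `C[C:3]1(C)[O:9][N:2](C2CC2)[CH2:8][C@@H:1]1[N+](=O)[O-]`, with the nitro-bearing carbon bonded to the methylene carbon. On either way, the reacting atoms form a ring of five atoms. C8-N2 drops to a single bond and the alkene bond between C1 and C3 drops to a single bond. Each way comes in an exo and an endo form, with nitro as the reference group. That gives us four names: the exo nitro-bearing carbon at oxygen path, the endo nitro-bearing carbon at carbon path, the exo nitro-bearing carbon at carbon path and the endo nitro-bearing carbon at oxygen path.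

What might the structures alone lead us to? The forecaster reasoned that the nitro group would make the alkene strongly electron poor. It reasoned that the dipole would then push density into the alkene. The forecaster expected O9 to reach for C3 and expected C8 to pair with the nitro-bearing C1. It thought that a new carbon-carbon bond at the dimethyl-bearing C3 would cost far more than an approach by the slim O9. The forecaster expected that the two paths with the nitro-bearing carbon at carbon would have clearly lower barriers than the two at oxygen. The forecaster judged that the cyclopropyl group on N2 would make exo slightly easier than endo in each pair.

Unless something else is named, barriers are counted from the separated molecules and given in electronic energy, in the gas phase, at ωB97M-V/def2-TZVP//B3LYP-D3(BJ)/def2-SVP. As to the four barriers, the blind forecast that the barriers would rise in the order the exo nitro-bearing carbon at carbon path, the endo nitro-bearing carbon at carbon path, the exo nitro-bearing carbon at oxygen path and the endo nitro-bearing carbon at oxygen path does not hold: in rising order of the barrier in electronic energy above the separated molecules at ωB97M-V/def2-TZVP//B3LYP-D3(BJ)/def2-SVP in the gas phase: the endo nitro-bearing carbon at carbon path, 8.0 kcal/mol; the exo nitro-bearing carbon at carbon path, 9.9 kcal/mol; the exo nitro-bearing carbon at oxygen path, 13.3 kcal/mol; the endo nitro-bearing carbon at oxygen path, 14.9 kcal/mol.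

We now walk the four paths to their transition states in the order we named them, and the bond orders are of Wiberg's kind, in the IAO basis, at B3LYP-D3(BJ)/def2-SVP. For the bonds themselves, the optimised structure has C8-C3 at 1.96 Å and O9-C1 at 2.32 Å at the transition state of the exo nitro-bearing carbon at oxygen path. On average the two forming bonds stand at 38% of their change in bond order, and the transition state of the exo nitro-bearing carbon at oxygen path is early. Comparing the two new bonds, at the transition state of the exo nitro-bearing carbon at oxygen path, C8-C3 is further along than O9-C1.

Moving on to the next name on the board, the calculation finds C8-C1 at 2.15 Å and O9-C3 at 1.99 Å at the transition state of the endo nitro-bearing carbon at carbon path. On average the two forming bonds stand at 42% of their change in bond order, and the transition state of the endo nitro-bearing carbon at carbon path is central. For this pair of bonds, O9-C3 and C8-C1 are about equally far along at the transition state of the endo nitro-bearing carbon at carbon path.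

The third structure shows C8-C1 at 2.24 Å and O9-C3 at 1.97 Å at the transition state of the exo nitro-bearing carbon at carbon path. On average the two forming bonds stand at 40% of their change in bond order, and the transition state of the exo nitro-bearing carbon at carbon path is early.

The fourth has C8-C3 at 1.96 Å and O9-C1 at 2.27 Å at the transition state of the endo nitro-bearing carbon at oxygen path. On average the two forming bonds stand at 40% of their change in bond order, and the transition state of the endo nitro-bearing carbon at oxygen path is early. Setting its two new bonds side by side, at the transition state of the endo nitro-bearing carbon at oxygen path, O9-C1 is less advanced than C8-C3.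

Now we can set the paths against each other, beginning with the pair that shares a product. The endo nitro-bearing carbon at carbon path is favoured over the exo nitro-bearing carbon at carbon path, of the paths computed, and the barrier in electronic energy above the separated molecules at ωB97M-V/def2-TZVP//B3LYP-D3(BJ)/def2-SVP in the gas phase of the exo nitro-bearing carbon at carbon path lies 1.9 kcal/mol above that of the endo nitro-bearing carbon at carbon path. Across the fork in the bonds, the barrier in electronic energy above the separated molecules at ωB97M-V/def2-TZVP//B3LYP-D3(BJ)/def2-SVP in the gas phase of the exo nitro-bearing carbon at oxygen path lies 5.3 kcal/mol above that of the endo nitro-bearing carbon at carbon path. Between the two endo names, the barrier in electronic energy above the separated molecules at ωB97M-V/def2-TZVP//B3LYP-D3(BJ)/def2-SVP in the gas phase of the endo nitro-bearing carbon at carbon path lies 6.9 kcal/mol below that of the endo nitro-bearing carbon at oxygen path. Over all four paths we have a range of 6.9 kcal/mol between the lowest and the highest value of the barrier in electronic energy above the separated molecules at ωB97M-V/def2-TZVP//B3LYP-D3(BJ)/def2-SVP in the gas phase in the series.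

How evenly do the two new bonds share the work at each transition state? In rising order of the synchronicity at the transition state: the exo nitro-bearing carbon at oxygen path, 0.62, and the endo nitro-bearing carbon at oxygen path, 0.64, about the same; the exo nitro-bearing carbon at carbon path, 0.88; the endo nitro-bearing carbon at carbon path, 0.94.

We also write down the energies at the level used for the geometries. Here the board gets a 6.8 kcal/mol barrier in electronic energy above the separated molecules at B3LYP-D3(BJ)/def2-SVP in the gas phase on the exo nitro-bearing carbon at oxygen path. Next to it goes a 3.2 kcal/mol barrier in electronic energy above the separated molecules at B3LYP-D3(BJ)/def2-SVP in the gas phase on the endo nitro-bearing carbon at carbon path. Then comes a 5.8 kcal/mol barrier in electronic energy above the separated molecules at B3LYP-D3(BJ)/def2-SVP in the gas phase on the exo nitro-bearing carbon at carbon path. Under these goes a 7.7 kcal/mol barrier in electronic energy above the separated molecules at B3LYP-D3(BJ)/def2-SVP in the gas phase on the endo nitro-bearing carbon at oxygen path.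

Now the reaction energies. In rising order of the reaction energy in electronic energy between the separate, relaxed molecules of the two sides at ωB97M-V/def2-TZVP//B3LYP-D3(BJ)/def2-SVP in the gas phase: the endo nitro-bearing carbon at oxygen path, -38.7 kcal/mol, and the exo nitro-bearing carbon at oxygen path, -38.7 kcal/mol, about the same; the endo nitro-bearing carbon at carbon path, -36.3 kcal/mol, and the exo nitro-bearing carbon at carbon path, -36.1 kcal/mol, about the same. Does the reaction energy go along with the barrier here? Among the four paths, in every pair that differs in both, the lower barrier in electronic energy above the separated molecules at ωB97M-V/def2-TZVP//B3LYP-D3(BJ)/def2-SVP in the gas phase goes with the higher reaction energy between the separate, relaxed molecules of the two sides; in two further pairs the barrier differs though the reaction energy does not.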